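I start at the reactant end of the path, with the two molecules as drawn: `CC(C)/[CH:8]=[S+:2]/[O-:4].C/[CH:7]=[CH:9]/C=O>>CC(C)[C@@H:8]1[S:2][O:4][C@@H:9](C=O)[C@@H:7]1C`. The step drawn here, read from left to right, is a 1,3-dipolar cycloaddition of a sulfine (a thiocarbonyl oxide) to an alkene.

I take the sulfine. C8 carries an isopropyl group and one hydrogen. C8 is double-bonded to S2. S2 is bonded to O4. S2 bears the formal positive charge and O4 bears the formal negative charge. That gives me a unit of three atoms, with C8 and O4 as its ends.

Now the alkene. C7 carries a methyl group and C9 carries the formyl group. C7 and C9 are joined by a double bond. That gives me a unit of two atoms.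

The drawn product tells me which end meets which. C8 is bonded to C7, the carbon with the methyl group. O4 is bonded to C9, the carbon with the formyl group. So two new bonds form, C8-C7 and O4-C9. I walk round the ring as drawn: C8, S2, O4, C9, C7, and back to C8. That is five atoms, with sulfur and oxygen as neighbours. C8-S2 drops to a single bond. C7-C9 drops to a single bond. S2-O4 is drawn single on both sides, and I leave it at that. The formal charges are gone in the product. C8, C9 and C7 are all drawn as stereocentres there. The calculation follows an exo transition state, with the formyl group s-cis to the C7-C9 double bond.

That settles the drawing. Now I fix my terms. What follows is electronic energy at B3LYP-D3(BJ)/def2-SVP in the gas phase wherever nothing else is named, with each barrier counted from the complex of the two partners. Bond orders are Wiberg bond orders in the IAO basis and charges are IAO charges.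

I watch C8-C7 and O4-C9 on the path: 24% into the stretch of the path in which the bonds change, the electronic energy at B3LYP-D3(BJ)/def2-SVP in the gas phase stands at 10.9 kcal/mol above the complex of the two partners; C8-C7 is 2.33 Å long (bond order 0.20), O4-C9 is 2.45 Å long (0.12).

Where does the transition state lie? The transition state comes at 45% of the stretch of the path in which the bonds change.

How high is that point? The calculation puts there a barrier in electronic energy above the complex of the two partners at B3LYP-D3(BJ)/def2-SVP in the gas phase that comes to 15.2 kcal/mol. Beside it stands a barrier in electronic energy above the complex of the two partners at ωB97M-V/def2-TZVP//B3LYP-D3(BJ)/def2-SVP in the gas phase that comes to 23.4 kcal/mol.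

How many stages does the path hold? Along the path the bonds change in one stage.

Do C8-C7 and O4-C9 change together, or one after the other? Along the path C8-C7 changes before O4-C9.

I turn to C8-C7 and O4-C9 once more: 99% into the stretch of the path in which the bonds change, the electronic energy at B3LYP-D3(BJ)/def2-SVP in the gas phase stands at 17.8 kcal/mol below the complex of the two partners; C8-C7 is 1.57 Å long (bond order 0.97), O4-C9 is 1.59 Å long (0.87).

At 99% of that stretch the path is not yet at its end: the energy there lies 10.0 kcal/mol above the minimum at the product end of the path. The calculation gives a reaction energy of -27.8 kcal/mol in electronic energy between the minima at the two ends of the path at B3LYP-D3(BJ)/def2-SVP in the gas phase. A basis as small as def2-SVP describes oxidised sulfur poorly. With the geometries unchanged, a better level, ωB97M-V/def2-TZVP, gives this step a reaction energy of -23.8 kcal/mol.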